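`CC(=O)[CH:5]=[N+:4]=[N-:2].FC(F)[C:1]#[CH:7]>>CC(=O)[C@@H:5]1[N:4]=[N:2][CH:7]=[C:1]1C(F)F`

`CC(=O)[CH:5]=[N+:4]=[N-:2].c1coc([C:1]#[CH:7])n1>>CC(=O)[C@H:5]1[N:4]=[N:2][CH:7]=[C:1]1c1ncco1`

The two reactions drawn here belong to one class: read from left to right, each is a 1,3-dipolar cycloaddition of a diazo compound to an alkyne.

One thing differs between the two drawings: the group on C1. The difluoromethyl member has a carbon bearing two fluorines and a hydrogen there. The oxazol-2-yl member has a five-membered ring holding one oxygen and one nitrogen, joined through the ring carbon that lies between those two atoms. In both members this group sits directly on an alkyne carbon that gains a new bond. The other end of the triple bond, C7, carries a hydrogen, so each alkyne is terminal. The partner is the same diazo ketone in both: C5 bears an acetyl group and a hydrogen, and the chain runs from C5 through N4 to the end nitrogen N2. N4 carries the formal plus charge and N2 the formal minus. Two bonds form, C5-C1 and N2-C7. C5-N4 drops to a single bond and C1-C7 drops to a double bond. Each product is a ring of five atoms, C5, N4, N2, C7 and C1, with a double bond between the two nitrogens and another between C7 and C1. C5 keeps its hydrogen and its acetyl group, and the changed group stays on C1, right beside it.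

The zero of both barriers is the separated molecules; all barriers here come from one level, B3LYP-D3(BJ)/def2-SVP, in the gas phase; two barriers that lie 1.0 kcal/mol or less apart count as too close to call; both kinds of energy are asked on one set of geometries, optimised at B3LYP-D3(BJ)/def2-SVP, with the harmonic frequencies from there; 298.15 K and 1 atm, ideal gas, are the conditions of the free energies; from two separated molecules a barrier in free energy also counts the free motion that is lost when the two move as one at the saddle point, which the electronic energy leaves out. The difluoromethyl member comes to a barrier of 11.3 kcal/mol in electronic energy, the oxazol-2-yl member to one of 12.8 kcal/mol, a gap of 1.5 kcal/mol with the difluoromethyl member as the lower. The difluoromethyl member's barrier stands at 24.7 kcal/mol and the oxazol-2-yl member's at 26.2 kcal/mol in free energy; between the two lies a gap of 1.5 kcal/mol, the difluoromethyl member being the lower. Between electronic energy and free energy the two barriers move by +13.4 kcal/mol (the difluoromethyl member) and +13.4 kcal/mol (the oxazol-2-yl member): taken as the oxazol-2-yl member's barrier less the difluoromethyl member's, the gap is +1.5 kcal/mol before the change and after, no move to the tenth. Across 327 counted pairs of 313 reactions in this class, the median size of a barrier's move is 12.8 kcal/mol, that of a gap's move 0.6 kcal/mol; 1.1 kcal/mol or less holds for eight of ten gaps; among the 226 pairs with a called gap in electronic energy the order is the same in free energy for 196, the other way round for none and too close to call for 30; this pair is among those counted. If a further pair of this class is in question, the estimate of the gap in free energy is the gap in electronic energy, to within 1.1 kcal/mol in eight cases of ten; the barriers themselves move at least twice as far: 12.8 kcal/mol in the median against 0.6 kcal/mol; none of these numbers says how accurate the harmonic treatment is. The gap of this pair moves by 0.0 kcal/mol, which lies within the 1.1 kcal/mol of eight in ten; the difluoromethyl member has the lower barrier in electronic energy and in free energy alike: the order holds.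

How often such an estimate holds was counted on some computed cases of the class; for further cases it may hold less often.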